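`F[C:8](=[CH2:4])[CH:5]=[O:7].C/[CH:9]=[CH:2]/Sc1ccccc1`

In the first partner, fluorine sits on C8, the carbon that joins the methylene end C4 to the aldehyde carbon C5, and C5 carries the oxygen O7. In the second partner, C2 carries a sulfur bearing a phenyl ring, and its neighbour C9 carries a methyl group. The reaction as drawn is `F[C:8](=[CH2:4])[CH:5]=[O:7].C/[CH:9]=[CH:2]/Sc1ccccc1>>C[C@H:9]1[CH2:4][C:8](F)=[CH:5][O:7][C@@H:2]1Sc1ccccc1`.

As drawn, from left to right, this step is a hetero-Diels-Alder reaction of a heterodiene with an alkene. The group on the alkene carbon without the donor sits under the heterodiene's two inner atoms, and the donor group on the alkene points away from them.

Two bonds form, C4-C9 and O7-C2. As drawn, C8-C5 rises to a double bond, and C4-C8, C5-O7 and C9-C2 each drop to a single bond. The drawn product holds a six-membered ring of one oxygen and five carbons.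

The forecaster reasoned that the sulfur lone pair would raise the electron density at C9. It reasoned that C9 should pair with C4 and that C2 should pair with O7. The forecaster expected C4-C9 to form ahead of O7-C2, with charge building at C2 beside the sulfur. It thought that O7-C2 would close after the one transition state, so the path should run in one stage with no intermediate. It judged that the forming bonds would still be long at the saddle point, so the transition state should be early. The forecaster reasoned that the fluorine on C8 would help the reaction slightly and that the methyl on C9 would retard it mildly. It guessed a figure for the barrier above the complex of the two partners.

Here the level is B3LYP-D3(BJ)/def2-SVP in the gas phase, energies are told in electronic energy and a barrier is measured from the complex of the two partners, save where something else is named. The bond orders are of Wiberg's kind, in the IAO basis. The two forming bonds, C4-C9 and O7-C2, are the ones to watch. 1% of the way along the stretch of the path in which the bonds change, the electronic energy at B3LYP-D3(BJ)/def2-SVP in the gas phase lies 10.2 kcal/mol above the complex of the two partners; C4-C9 measures 2.55 Å (bond order 0.08), O7-C2 measures 2.74 Å (0.03).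

Where on this stretch does the transition state lie? The transition state lies at 35% of the stretch of the path in which the bonds change.

Do the two forming bonds change together or one after the other? The blind forecast that C4-C9 would change before O7-C2 along the path holds: along the path C4-C9 changes before O7-C2. C4-C9 is half changed at 33% of the stretch of the path in which the bonds change, and O7-C2 is half changed at 69% of that stretch.

For the climb to the transition state, the calculation gives a 27.4 kcal/mol barrier above the complex of the two partners, in electronic energy at ωB97M-V/def2-TZVP//B3LYP-D3(BJ)/def2-SVP in the gas phase. The path's own profile has a 21.6 kcal/mol barrier above the complex of the two partners, in electronic energy at B3LYP-D3(BJ)/def2-SVP in the gas phase. The blind forecast of 15.0 kcal/mol for the barrier in electronic energy above the complex of the two partners at B3LYP-D3(BJ)/def2-SVP in the gas phase turned out 6.6 kcal/mol too low.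

On the position of the transition state, the blind forecast that the transition state would be early holds: at the transition state the two forming bonds stand, on average, at 36% of their change in bond order; under 40% counts as early and over 60% as late, so it is early; the per cent of the stretch measures something else, the place on the way.

Turn now to the atoms O7 and C2. 97% of the way along the stretch of the path in which the bonds change, the electronic energy at B3LYP-D3(BJ)/def2-SVP in the gas phase lies 4.1 kcal/mol below the complex of the two partners; C4-C9 measures 1.55 Å (bond order 0.96), O7-C2 measures 1.58 Å (0.84). From the point at 97% of that stretch the energy has 17.2 kcal/mol yet to fall to the minimum at the product end of the path. The calculation gives a reaction energy that comes to -21.3 kcal/mol between the minima at the two ends of the path, in electronic energy at B3LYP-D3(BJ)/def2-SVP in the gas phase.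

How many stages does the change of the bonds take? The blind forecast that the path would run in one stage holds: along the path the bonds change in one stage.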